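The bonds to be made in `C/[CH:9]=[S+:6]/[O-:1].CC(C)C(=O)[CH:7]=[CH2:5]>>CC(C)C(=O)[C@H:7]1[O:1][S:6][C@H:9](C)[CH2:5]1` are C9-C5 and O1-C7, while C9-S6 and C5-C7 each drop to a single bond. As drawn, from left to right, this step is a 1,3-dipolar cycloaddition of a sulfine (a thiocarbonyl oxide) to an alkene. The sulfine `C/[CH:9]=[S+:6]/[O-:1]` presents a chain of three atoms, C9, S6 and O1. C9 bears a methyl group and one hydrogen and is drawn doubly bonded to S6. S6 carries the formal positive charge, and O1, attached to S6, carries the formal negative charge. Across the double bond between C9 and S6, the methyl group and O1 are drawn on opposite sides. The alkene `[CH2:5]=[CH:7]C(=O)C(C)C` has a methylene end, C5, with two hydrogens. Its other alkene carbon, C7, bears one hydrogen and a ketone carbonyl carbon, and that carbonyl carbon holds an isopropyl group. The two ends of the sulfine chain meet the two ends of the alkene: C9 is joined to the methylene end C5, and O1 is joined to C7, the carbon that bears the ketone. S6-O1 is drawn as a single bond on both sides of the arrow. New in the product is a five-membered ring of O1, S6, C9, C5 and C7, drawn without formal charges. In that ring, C7 bears the isopropyl ketone group and one hydrogen, C9 bears the methyl group and one hydrogen, and both are drawn as stereocentres. At the saddle point the reacting atoms form a ring of five atoms, and its shape is exo, with the ketone carbonyl group s-cis to the reacting C5-C7 double bond. Both barriers are electronic energies in the gas phase, counted from the separated molecules, on geometries from B3LYP-D3(BJ)/def2-SVP. This step's barrier is 2.1 kcal/mol at B3LYP-D3(BJ)/def2-SVP and 10.6 kcal/mol at B3LYP-D3(BJ)/def2-TZVP: it moves by +8.5 kcal/mol. Among the 423 steps of its class computed alike the median move is +9.3 kcal/mol; between +7.8 kcal/mol and +11.0 kcal/mol lie eight of ten: this step lies inside that span. The barrier at B3LYP-D3(BJ)/def2-SVP with the class's median added came within 1.7 kcal/mol of the barrier at B3LYP-D3(BJ)/def2-TZVP in eight of ten or more of these steps: allow for as much on a next step of the class. Held against this step: the sum, 11.4 kcal/mol, lies 0.8 kcal/mol from the barrier at B3LYP-D3(BJ)/def2-TZVP, 10.6 kcal/mol: inside the allowance.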